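`C1CC1[N+:8](=[CH2:9])[O-:6].Fc1cc(F)cc([C:7]#[N:2])c1>>Fc1cc(F)cc([C:7]2=[N:2][CH2:9][N:8](C3CC3)[O:6]2)c1`

`CC[N+:8](=[CH2:9])[O-:6].Fc1cc(F)cc([C:7]#[N:2])c1>>CC[N:8]1[CH2:9][N:2]=[C:7](c2cc(F)cc(F)c2)[O:6]1`

Read from left to right, both reactions drawn here are of one class: each is a 1,3-dipolar cycloaddition of a nitrone to a cyano group.

Only one thing differs between these drawings: the group on N8, a three-membered carbon ring in the cyclopropyl member and a two-carbon chain in the ethyl member. Everything else is common to both, so I'll describe it once. The nitrone is the three-atom unit O6, N8, C9. N8 has the formal positive charge, O6 has the formal negative charge, and C9 is a methylene end joined to N8 by a double bond. The other molecule is the same in both members: a benzene ring with two fluorine atoms, each meta to a cyano group, whose carbon C7 is triple-bonded to N2.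

Two bonds form: C9-N2 and O6-C7. No bond is drawn as breaking outright. C9-N8 drops to a single bond, and N2-C7 drops to a double bond. Note where the group sits: N8 is in neither new bond, but it is bonded directly to C9 and to O6, so the group stands next to both bond-forming nitrone atoms. No bond inside the group changes as drawn.

Each product is a neutral five-membered ring running O6, C7, N2, C9, N8. The difluorophenyl ring is on C7, and the N8 group is carried over unchanged, cyclopropyl in one product and ethyl in the other.

Both members' barriers are counted from the separated molecules; all barriers here come from one level, B3LYP-D3(BJ)/def2-SVP, in the gas phase; no structure is optimised anew for the other kind of energy: geometries and harmonic frequencies are those of B3LYP-D3(BJ)/def2-SVP; a gap is called only where it is larger than 1.0 kcal/mol; to get the zero-point-corrected energy, the harmonic vibrations' zero-point energy is added to the electronic energy.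

The barriers in electronic energy are 8.6 kcal/mol for the cyclopropyl member and 6.9 kcal/mol for the ethyl member: the two lie 1.7 kcal/mol apart, and the ethyl member has the lower barrier.

In the zero-point-corrected energy, the cyclopropyl member has a barrier of 10.0 kcal/mol and the ethyl member one of 8.5 kcal/mol, a gap of 1.5 kcal/mol with the ethyl member as the lower.

Between electronic energy and the zero-point-corrected energy the two barriers move by +1.4 kcal/mol (the cyclopropyl member) and +1.6 kcal/mol (the ethyl member); the gap, the ethyl member's barrier less the cyclopropyl member's, goes from -1.7 kcal/mol to -1.5 kcal/mol: a move of 0.2 kcal/mol.

Taking the counted pairs of the class together, 36 pairs of 31 reactions, by size, the median move is 1.5 kcal/mol for a barrier and 0.2 kcal/mol for a gap, and eight gaps of ten move by 0.3 kcal/mol or less; 26 of the pairs have a gap that is called in electronic energy: in the zero-point-corrected energy the order is kept in 25 of these, turned round in none and too close to call in 1; the count takes in this pair too.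

Where a further pair of the class comes in, carry the gap over from electronic energy to the zero-point-corrected energy unchanged and allow 0.3 kcal/mol, which covers eight cases of ten; the barriers themselves move at least twice as far: 1.5 kcal/mol in the median against 0.2 kcal/mol; the 0.3 kcal/mol comes from the spread of the gaps' moves and says nothing of the error of the harmonic treatment.

This pair's own move of the gap, 0.2 kcal/mol, lies within the 0.3 kcal/mol that covers eight cases of ten; and the order stands: the lower barrier is the ethyl member's in electronic energy and in the zero-point-corrected energy.

How often such an estimate holds was counted on some computed cases of the class; for further cases it may hold less often.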